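On seeing `CO` beside `C=C(C)OO`, the forecaster thought that the barrier should be governed by the carbon-oxygen bond at the vinylic carbon. It reasoned that this bond would be strong and hard to break. The forecaster argued that the carbon-bound hydrogen would have to approach a carbon that it judged a poor electrophile. For a closed-shell step that changes this many bonds, it expected the climb to be a steep one.

What must change can be read off the drawn reaction, `[OH:9][CH3:7].C=[C:8](C)[O:5]O>>[O:9]=[CH2:7].O[OH:5].C=[CH:8]C`. H7-C8 and H9-O5 form. C7-H7, O9-H9 and C8-O5 break. The products are `C=O`, `OO` and `C=CC`. At the transition state the reacting atoms form a ring of six atoms.

Where would the hydroxyl hydrogen stand? The forecaster reasoned that O5 should take on anionic character as it leaves C8, and that O9 should become more acidic as C7 gives up H7. It judged the departing oxygen to be the stronger base of the two. The forecaster therefore expected H9 to sit closer to O5 than to O9.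

What would the transition state look like as a whole? The forecaster expected the two sides to differ only slightly in energy and the hydrogens to be partly transferred. From this the forecaster concluded that the transition state would be central.

The saddle point and the energies are the RGD1 data set's: electronic energies at B3LYP-D3/TZVP in the gas phase, each side as the set optimised it, each molecule on its own. The set assigned the saddle point to this reaction with a trained classifier and reports no path followed from it at a DFT level. Bond orders (Wiberg, IAO basis) and IAO charges are ours, at B3LYP-D3(BJ)/def2-SVP on the set's geometries.

How do the two bonds of H9 stand at the saddle point? The optimised structure has H9-O5 measuring 1.44 Å at the transition state. On this distance, the forecast of 1.15 Å for H9-O5 came out 0.29 Å too short. The other bond of the same hydrogen appears as O9-H9 measuring 1.06 Å. The forecast of 1.30 Å for O9-H9 came out 0.24 Å too long. The bond orders say that the bond order of O9-H9 at the transition state, 0.60, is larger than that of C7-H7, 0.45.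

What of the hydrogen between the two carbons? The geometry shows H7-C8 measuring 1.29 Å at the transition state and C7-H7 measuring 1.33 Å. For this pair, C7-H7 and H7-C8 are about equally far along at the transition state. The carbon-oxygen bond of the ring is found as C8-O5 measuring 2.02 Å at the transition state, and C8-O5 stands at 63% of its change in bond order.

How far has the set of bonds come? By the bond orders, H7-C8 stands at 52% of its change in bond order, and H9-O5 stands at 31% of its change in bond order. Over all five, on average the several forming and breaking bonds stand at 46% of their change in bond order. As to the look of the saddle point, the blind forecast that the transition state would be central holds: the saddle point is central.

How do the two sides compare in energy? The calculation gives a reaction energy of 15.2 kcal/mol. At this level, the two sides lie further apart in energy than the forecaster expected. The way back has a reverse barrier of 51.9 kcal/mol above the separate products.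

How high is the forward climb? The saddle point stands as a 67.1 kcal/mol barrier above the separate reactants. Concerning that height, the blind forecast of 68.0 kcal/mol for the barrier came out 0.9 kcal/mol too high, which counts as a hit.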